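`C[C:8]1=[C:5](N)O[CH:9](C)[C:6]1=[O:2]`

Start with what you can read off the drawing: a methyl group on C8, an amino group and the ring oxygen on C5, a methyl group, a hydrogen and the ring oxygen on C9, and the carbonyl oxygen O2 on C6, in `C[C:8]1=[C:5](N)O[CH:9](C)[C:6]1=[O:2]>>C[C:8](=[C:6]=[O:2])[C:5]1(N)O[CH:9]1C`.

In this step a carbon-carbon bond forms, a carbon-carbon bond breaks, a carbon-carbon single bond becomes a double bond and a carbon-carbon double bond becomes a single bond; the steps of its class, steps that start from one molecule, taken from two public data sets and computed anew, all share this pattern of bonds between the same elements. For the class it counts which bonds change and which of them share an atom, nothing else in the molecule; no member has more than 10 non-hydrogen atoms.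

What is the reactant? It is a single molecule built on a five-membered ring of four carbons and one oxygen, and you walk that ring from C5 through the oxygen to C9, on to C6, on to C8 and back to C5. C5 and C8 share the double bond of the ring, and C6 stands between C9 and C8 as the carbonyl carbon.

Which bonds change, then? C9-C5 forms and C9-C6 breaks. C6-C8 rises to a double bond, and C5-C8 drops to a single bond.

What is new in the product? It has a three-membered ring of C5, C9 and the oxygen, and the five-membered ring is gone. C6 now bears two double bonds, one to C8 and one to O2, and no other neighbour. C5 now bears four single bonds, to the amino group, the oxygen, C9 and C8.

Measured from the minimum at the reactant end of the path, the two barriers share one level, B3LYP-D3(BJ)/def2-SVP in the gas phase, which also gave geometries and harmonic frequencies; in this class one molecule passes through the saddle point. To the electronic barrier is added the change in zero-point energy, the energy that a molecule's vibrations keep even at absolute zero. -2.5 kcal/mol: that is the correction of this step, whose barrier is 78.5 kcal/mol in electronic energy and 76.0 kcal/mol with zero-point energy. Over 812 counted steps of the class: a median correction of -2.6 kcal/mol, -3.5 kcal/mol to -1.4 kcal/mol for four in five; this step's correction lies inside that range. With only the electronic barrier of a further step in hand: take off 2.6 kcal/mol, keep 1.2 kcal/mol as margin; at least four of five counted steps lay inside. Here: 78.5 kcal/mol less 2.6 kcal/mol leaves 75.9 kcal/mol, against 76.0 kcal/mol computed: 0.1 kcal/mol apart, inside the margin.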